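The forecaster's first thought on seeing `CC[N+:1](=[CH2:9])[O-:7].COc1cccc([C:4]#[CH:3])c1>>CC[N:1]1[CH2:9][C:4](c2cccc(OC)c2)=[CH:3][O:7]1` was that the aryl group on C4 should steady any partial charge or radical character developing there. The step drawn here, read from left to right, is a 1,3-dipolar cycloaddition of a nitrone to an alkyne. Partner A is `[CH2:9]=[N+:1]([O-:7])CC`, which bears N1, O7 and C9, and partner B is `[CH:3]#[C:4]c1cccc(OC)c1`, which bears C3 and C4. C9 carries two hydrogens and is double-bonded to N1, which also holds the ethyl group and O7. O7 bears the formal negative charge and N1 the formal positive charge, while C3 is the terminal alkyne carbon and C4 bears the methoxyphenyl group. On the product side C9-C4 and O7-C3 are new bonds, C9-N1 drops to a single bond, C4-C3 drops to a double bond, and N1, C9, C4, C3 and O7 make up a five-membered ring.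

The forecaster reasoned that bonding by oxygen at the unsubstituted C3 should run ahead of bonding at C4. It argued that the carbon-oxygen bond at the terminal carbon would form with little hindrance. The forecaster expected the C9-C4 bond to meet the flanking ring on its way in. O7-C3 should therefore be the shorter of the two forming distances at the transition state, and the forecaster guessed a value for each. The forecaster reasoned that an alkyne would face a taller climb than a corresponding alkene because its pi system would be tighter. It guessed one figure for that climb from a preformed complex. The forecaster expected both forming bonds to remain long and the alkyne to be only slightly bent, so the transition state should sit early along the path.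

The structures come next. For the carbon-carbon bond, the calculation has a C9-C4 distance of 1.51 Å at the product end of the path and a C9-C4 distance of 2.23 Å at the transition state. The forecast of 2.30 Å for C9-C4 was 0.07 Å too long, which counts as a hit. The carbon-oxygen bond comes out with an O7-C3 distance of 1.35 Å at the product end of the path and an O7-C3 distance of 2.00 Å at the transition state. The forecast of 2.12 Å for O7-C3 was 0.12 Å too long, which counts as a hit.

How far has each bond travelled by the saddle point? Charges are IAO charges and bond orders are Wiberg bond orders in the IAO basis, at B3LYP-D3(BJ)/def2-SVP. The two forming bonds appear as C9-C4 with a bond order of 0.32 at the transition state and O7-C3 with a bond order of 0.38. Among the bonds already present in the two molecules, the saddle point carries C9-N1 with a bond order of 1.42, C4-C3 with a bond order of 2.42 and N1-O7 with a bond order of 1.20. C9-C4 has covered 31% of the way to its product bond order, and O7-C3 has covered 34% of the way to its product bond order. The two forming bonds have made 33% of their change in bond order on average. The blind forecast that the transition state would be early holds: the saddle point is early.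

The energies remain. For these, unless something else is named, an energy here is an electronic energy at ωB97M-V/def2-TZVP on geometries from B3LYP-D3(BJ)/def2-SVP in the gas phase and a barrier is counted from the complex of the two partners. Reaching the saddle point means deforming both partners. The electronic distortion energy of partner B at B3LYP-D3(BJ)/def2-SVP in the gas phase, 10.8 kcal/mol, is smaller than that of partner A, 12.4 kcal/mol. Once deformed, the partners meet with an electronic interaction energy of -13.6 kcal/mol between the two distorted partners at the transition state at B3LYP-D3(BJ)/def2-SVP in the gas phase. Across the whole path the calculation has a reaction energy of -44.3 kcal/mol at ωB97M-V/def2-TZVP//B3LYP-D3(BJ)/def2-SVP in the gas phase, in electronic energy, between the minima at the two ends of the path. The last question is how high the saddle point stands. Level after level on the same structures (the saddle point and the minima on both sides, from B3LYP-D3(BJ)/def2-SVP), the barrier in electronic energy above the complex of the two partners in the gas phase reads 15.7 kcal/mol at B3LYP-D3(BJ)/def2-SVP, 15.2 kcal/mol at B3LYP-D3(BJ)/6-31G(d), 19.1 kcal/mol at M06-2X/6-311+G(d,p), 13.7 kcal/mol at PBE0-D3(BJ)/def2-SVP and 18.9 kcal/mol at ωB97M-V/def2-TZVP. The blind forecast of 17.0 kcal/mol for the barrier in electronic energy above the complex of the two partners at ωB97M-V/def2-TZVP//B3LYP-D3(BJ)/def2-SVP in the gas phase was 1.9 kcal/mol too low, which counts as a hit.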